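`O[CH:4]=[O:8].O=[CH:6][OH:3]`

Let us start from what is drawn. One partner stays put in both reactions: a formic acid, `O=[CH:6][OH:3]`, whose C6 carries H6 and whose O3 carries H3. The other partner offers a carbonyl, C4 and O8. In the hydrogen member that partner is `O[CH:4]=[O:8]`, and C4 bears a hydrogen and a hydroxyl group. In the dimethylamino member it is `CN(C)[C:4](O)=[O:8]`, and a dimethylamino group stands on C4 in place of that hydrogen. The one change therefore sits directly on an atom that receives a new bond.

What has to happen is the same on paper for both. C4-H6 forms and O8-H3 forms. The bond from C6 to H6 breaks and O3-H3 breaks. Carbon dioxide leaves and C4 ends up tetrahedral, with two hydroxyl groups. The reacting atoms form a ring of six atoms at the transition state.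

The forecaster reasoned that the arrival of H6 at C4 would decide the matter. It reasoned that the nitrogen lone pair would delocalise into the carbonyl, so that C4 would accept H6 poorly. The forecaster also thought that this stabilisation would be given up once C4 becomes tetrahedral. The forecaster therefore expected the hydrogen member to have the lower barrier, with a clear gap between the two.

A word on conventions before any energy: barriers are counted from the complex of the two partners; unless something else is named they are given in electronic energy, in the gas phase, at ωB97M-V/def2-TZVP//B3LYP-D3(BJ)/def2-SVP. On the ordering, the blind forecast that the hydrogen member would have the lower barrier holds: the barrier in electronic energy above the complex of the two partners at ωB97M-V/def2-TZVP//B3LYP-D3(BJ)/def2-SVP in the gas phase for the hydrogen member, 42.8 kcal/mol, is lower than that for the dimethylamino member, 46.0 kcal/mol. For the size of the difference, the barrier in electronic energy above the complex of the two partners at ωB97M-V/def2-TZVP//B3LYP-D3(BJ)/def2-SVP in the gas phase of the dimethylamino member lies 3.2 kcal/mol above that of the hydrogen member. The blind forecast of 8.0 kcal/mol for the gap by which the hydrogen member would lie below the other, both barriers taken in electronic energy above the complex of the two partners at ωB97M-V/def2-TZVP//B3LYP-D3(BJ)/def2-SVP in the gas phase, came out 4.8 kcal/mol too large.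

Now we look at each transition state in turn, and here the charges are IAO charges and the bond orders are of Wiberg's kind, in the IAO basis, at B3LYP-D3(BJ)/def2-SVP. The group stands on C4. We begin with the bond that C4 receives. In the optimised structure at the transition state of the hydrogen member, C4-H6 is less advanced than O8-H3, and at the transition state of the dimethylamino member, O8-H3 is further along than C4-H6. On the side of the formic acid that gives up both hydrogens, O3-H3 is further along than H6-C6 at the transition state of the hydrogen member, and at the transition state of the dimethylamino member, O3-H3 is further along than C6-H6.

Next the charges on the carbonyl that is being reduced. At the carbon, the charge on C4 at the transition state of the dimethylamino member, 0.51 e, is more positive than that at the transition state of the hydrogen member, 0.34 e. At the oxygen, the charge on O8 at the transition state of the hydrogen member, -0.48 e, is more positive than that at the transition state of the dimethylamino member, -0.51 e. For the rest of the ring, the two members are about the same in the charge on C6, the charge on H3 and the synchronicity, all at the transition state.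

Where does each step end? The computed end points say that the reaction energy in electronic energy between the minima at the two ends of the path at ωB97M-V/def2-TZVP//B3LYP-D3(BJ)/def2-SVP in the gas phase for the dimethylamino member, 8.4 kcal/mol, is higher than that for the hydrogen member, -2.7 kcal/mol. As for position along the path, the transition state of the hydrogen member is central, whereas the transition state of the dimethylamino member is late.

How far have the four bonds come on average in each member?

In this pair the lower barrier in electronic energy above the complex of the two partners at ωB97M-V/def2-TZVP//B3LYP-D3(BJ)/def2-SVP in the gas phase goes with the smaller mean share of their change in bond order that the four forming and breaking bonds have made at the transition state.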